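`COC(=O)Oc1cccc([C:5]#[N+:9][S-:8])c1.Br[C:6]#[CH:2]`

Which bonds have to be made and which broken among the labelled atoms C5, N9, S8, C2 and C6? You read that off the reaction as drawn: `COC(=O)Oc1cccc([C:5]#[N+:9][S-:8])c1.Br[C:6]#[CH:2]>>COC(=O)Oc1cccc(-[c:5]2[n:9][s:8][cH:2][c:6]2Br)c1`. The step drawn here, read from left to right, is a 1,3-dipolar cycloaddition of a nitrile sulfide to an alkyne.

On the left you have two molecules. One is `COC(=O)Oc1cccc([C:5]#[N+:9][S-:8])c1`, a benzene ring with two groups meta to each other: a methyl carbonate group and the nitrile sulfide unit. In that unit C5 carries the ring and is triple-bonded to N9, N9 has a formal positive charge, and S8 at the end has a formal negative charge. The other is `[CH:2]#[C:6]Br`, bromoacetylene, in which C6 bears the bromine and C2 bears the hydrogen. On the right you have one molecule, `COC(=O)Oc1cccc(-c2nscc2Br)c1`, an isothiazole: a five-membered ring with sulfur and nitrogen side by side, and with no formal charges.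

What is new on the product side? C5-C6 forms, joining the bromine-bearing carbon to the carbon that carries the benzene ring, and S8-C2 forms, joining sulfur to the hydrogen-bearing carbon. The ring runs C5, N9, S8, C2, C6. And what is gone? The drawing breaks no bond outright. What you lose is the triple bond, in two places: C5-N9 and C6-C2 are drawn triple on the left and are ring bonds on the right.

Geometries, harmonic frequencies and energies are all computed at B3LYP-D3(BJ)/def2-SVP in the gas phase; throughout this class two molecules become one; for both reaction energies the reactant side's energy is taken off the product side's: a difference between the separate, relaxed molecules of the two sides. For this step the calculation gives a reaction energy of -83.5 kcal/mol in electronic energy and of -79.7 kcal/mol with zero-point energy: its correction is +3.8 kcal/mol. Every vibration keeps some energy even at absolute zero, its zero-point energy; where two molecules join, part of their translation and rotation turns into new vibrations, which add to the product side's zero-point energy. Whatever the class, over 22,029 computed steps in which two molecules become one, the largest with 28 non-hydrogen atoms, +4.5 kcal/mol is the median correction, and from +3.4 kcal/mol to +5.6 kcal/mol lie four in five; for a similar step of a class not counted here: add 4.5 kcal/mol to its electronic reaction energy; margin 1.1 kcal/mol. That count is mostly of cycloadditions, though, and a whole class of any kind can lie outside its margin. Among 396 counted steps of this class the median correction is +4.1 kcal/mol; +3.6 kcal/mol to +4.8 kcal/mol holds four in five; this step's own correction lies inside that range. On a further step of the class the estimate of the reaction energy with zero-point energy is its electronic reaction energy plus 4.1 kcal/mol, give or take 0.7 kcal/mol, that range's farthest reach from its median; a margin here is on the correction alone, not on the reaction energy's own accuracy. On this step the coarser rule gives -79.0 kcal/mol against -79.7 kcal/mol computed: 0.7 kcal/mol apart, inside the coarser rule's margin of 1.1 kcal/mol. The class's rule, worked likewise: -83.5 kcal/mol plus 4.1 kcal/mol gives -79.4 kcal/mol, 0.3 kcal/mol from the computed -79.7 kcal/mol, inside the class's margin of 0.7 kcal/mol; the nearer estimate is the class's.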